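Read from the drawing, `COC(=O)[N-:6]/[N+:1](C)=[N:5]/C.C1C[CH:8]=[CH:3]O1>>COC(=O)[N:6]1[N:1](C)[N:5](C)[C@H:3]2OCC[C@@H:8]12` puts a methoxycarbonyl group on N6, methyl groups on N1 and N5, the ring oxygen on C3 and a ring methylene on C8. The step drawn here, read from left to right, is a 1,3-dipolar cycloaddition of an azimine to an alkene. The azimine `C/[N:5]=[N+:1](\C)[N-:6]C(=O)OC` is an open chain of three nitrogens, N6, N1 and N5. N6 bears the formal negative charge and N1 the formal positive charge, and N1 is joined to N5 by a double bond and to N6 by a single bond. The alkene `[CH:8]1=[CH:3]OCC1` is a five-membered ring of one oxygen and four carbons, with its double bond between C3 and C8; each of these two carbons bears one hydrogen. Two bonds form, N5-C3 and N6-C8. N5-N1 drops to a single bond, and C3-C8 drops to a single bond. The product `COC(=O)[N:6]1[C@@H:8]2CCO[C@@H:3]2[N:5](C)[N:1]1C` has no formal charges, and N6, N1 and N5 each carry three single bonds. Its new five-membered ring consists of N6, N1, N5, C3 and C8 and shares C3-C8 with the oxygen ring. One level serves throughout, B3LYP-D3(BJ)/def2-SVP, and the energies are electronic; each barrier stands above the separated molecules; the structures are the gas-phase ones throughout, and a solvent model is laid on them in single-point calculations. The transition state computed for this step is the endo one. This step has a barrier of 4.0 kcal/mol in the gas phase and one of 7.1 kcal/mol in a conductor-like polarizable continuum model of toluene: the change of medium shifts the barrier by +3.1 kcal/mol. In the class as counted, 203 steps, the shift of the barrier has +2.3 kcal/mol as its median and +1.0 kcal/mol to +3.5 kcal/mol as the span of eight in ten; this step, itself counted, lies within that span. With a further step of the class in view, the class's rule gives that step's barrier in the conductor-like model of toluene as the one in the gas phase plus 2.3 kcal/mol, the margin being 1.3 kcal/mol (so far does the span reach from its median); what the margin covers is the shift's spread among the counted steps, not a model's error; at 1.3 kcal/mol the margin is over half of the median's 2.3 kcal/mol: the rule says which way the barrier shifts rather than how far. This step's barrier by the rule is 4.0 kcal/mol plus 2.3 kcal/mol, which is 6.3 kcal/mol, and the calculation in the conductor-like model of toluene has 7.1 kcal/mol; the gap, 0.8 kcal/mol, lies inside the margin; had nothing been added, 3.1 kcal/mol would lie between the two. B3LYP-D3(BJ)/def2-SVP puts this step's gas-phase barrier too low: on the same geometries ωB97M-V/def2-TZVP gives 13.4 kcal/mol.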